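Two uncharged molecules meet in this step, and the groups at each reacting atom can be read directly from the drawn structures. In the sulfide `C[S:1]c1cc(F)cc(F)c1`, the sulfur atom S1 bears one methyl group and one aryl ring. That ring is a six-membered benzene ring joined to S1 through one ring carbon; a fluorine atom stands on each of the two ring carbons meta to sulfur, while the two ortho positions and the para position carry hydrogen. In the peracid `C[C:3](=[O:4])[O:9][OH:8]`, C3 is a carbonyl carbon: it bears a methyl group, a double bond to O4 and a single bond to O9. O9 is joined by a single bond to O8, and O8 carries the hydrogen H8, so a peroxide link stands directly next to the carbonyl group. The reaction as drawn is `C[S:1]c1cc(F)cc(F)c1.C[C:3](=[O:4])[O:9][OH:8]>>C[S@:1](c1cc(F)cc(F)c1)=[O:8].C[C:3]([OH:4])=[O:9]`. As drawn, from left to right, this step is an oxidation of a sulfide or thiophene at sulfur by a peracid.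

Reading the two sides against each other gives the changes at the named atoms. On the product side, O8 stands on S1 in the sulfoxide `C[S@@:1](=[O:8])c1cc(F)cc(F)c1`, whose sulfur still bears the methyl group and the difluorinated aryl ring. The new S1-O8 bond forms and the O8-O9 bond breaks, so O8 passes from the peracid to the sulfur. The O8-H8 bond breaks as well, and a new H8-O4 bond forms: the hydrogen moves from the transferred oxygen to the carbonyl oxygen of the peracid. This makes two bonds formed and two bonds broken, all in the same step. The second product is acetic acid, `C[C:3](=[O:9])[OH:4]`, in which C3 still bears its methyl group. C3-O9 rises to a double bond and C3-O4 drops to a single bond, so the two oxygen atoms on C3 exchange roles: O9, the peroxide oxygen of the reactant, is the carbonyl oxygen of the product, and O4, the carbonyl oxygen of the reactant, is the hydroxyl oxygen carrying H8. The bonds to the fluorine atoms, to both methyl groups and to the aryl ring are the same on both sides of the reaction.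

A bond's progress is the share made of its change in Wiberg bond order from end to end of the path; the energies, electronic, in the gas phase, at B3LYP-D3(BJ)/def2-SVP, count from the complex of the two partners. The step has a barrier of 18.2 kcal/mol and a reaction energy of -37.1 kcal/mol. At the saddle point S1-O8 measures 2.11 Å (bond order 0.47), H8-O4 measures 1.62 Å (bond order 0.16), O8-H8 measures 1.01 Å (bond order 0.70) and O8-O9 measures 1.86 Å (bond order 0.48). 30%: so far, on the mean, the four forming and breaking bonds have come at the saddle point; over 74 steps of the class, computed alike, the median is 26%, and the middle eight tenths run from 22% to 32%: this step lies inside that span. Cut in two at their median reaction energy, -41.7 kcal/mol, these steps part so: the more downhill half has its saddle points at a median of 24%, the other half at 28%: in this class the bonds have come less far at the saddle points of the more downhill steps; this step is of the less downhill half. Three classes computed alike, in the order of their median reaction energies, each with that median and with the median of how far the bonds have come at its saddle points: this step's own class, 74 steps: -41.7 kcal/mol, 26%; 56 steps of the kind a 1,3-shift of a silyl group from carbon to oxygen: -7.7 kcal/mol, 54%; 215 steps of the kind a loss of dinitrogen from a 2,5-disubstituted tetrazole to a nitrile imine: +18.9 kcal/mol, 68%. In this step's class the bonds have come within 6 points of the class's median in eight of ten or more of the steps: so much to allow for on a next step of the class; less far the more downhill that next step is. The def2-SVP basis is too small for the bonds of oxidised sulfur. B3LYP-D3(BJ)/def2-SVP puts this step's reaction energy too high: on the same geometries ωB97M-V/def2-TZVP gives -47.8 kcal/mol. At ωB97M-V/def2-TZVP the median reaction energy for this step's class would be about -52 kcal/mol in place of -41.7 kcal/mol.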